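`O=[S:8]1(=O)[CH2:2][C:4](c2cccc(Cl)c2)=[C:1](C(F)(F)F)[CH2:5]1`

In both reactions a five-membered cyclic sulfone gives up sulfur dioxide and leaves an open-chain diene. The ring runs from S8 through C2, C4, C1 and C5 back to S8, with a double bond between C4 and C1, and C1 carries a trifluoromethyl group. C2-S8 and C5-S8 break. C2-C4 rises to a double bond, C1-C5 rises to a double bond, and C4-C1 drops to a single bond. All of this is common to `O=[S:8]1(=O)[CH2:2][C:4](c2cccc(Cl)c2)=[C:1](C(F)(F)F)[CH2:5]1` and `O=S1(=O)CC(c2ccccn2)=C(C(F)(F)F)C1`.

The one change is the group on C4: a 3-chlorophenyl ring in one reactant, a 2-pyridyl ring in the other. C4 takes part in two of the bonds whose order changes, C2-C4 and C4-C1, and it stands next to C2, one of the two carbons that part from sulfur. C5, the other such carbon, is reached from C4 through C1. The varied group is attached to neither carbon bound to sulfur. What does the exchange of this group do to the height of the barrier? Does it reach the two carbon-sulfur bonds alike, or the one beside the group in particular? Where does the step end in each case?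

Unless something else is named, an energy here is an electronic energy at ωB97M-V/def2-TZVP on geometries from B3LYP-D3(BJ)/def2-SVP in the gas phase, and a barrier is counted from the reactant at its lowest located minimum. In the calculation, from the 3-chlorophenyl member to the 2-pyridyl member the barrier in electronic energy above the reactant at its lowest located minimum at ωB97M-V/def2-TZVP//B3LYP-D3(BJ)/def2-SVP in the gas phase goes up by 1.9 kcal/mol, from 34.2 kcal/mol to 36.1 kcal/mol.

The transition states come next. The bond orders are of Wiberg's kind, in the IAO basis and the charges are IAO charges, at B3LYP-D3(BJ)/def2-SVP. C2 stands next to the carbon that bears the varied group, and the length of C2-S8 is the measure to take, with C5-S8 beside it on the other side of the ring. For the 3-chlorophenyl member, C5-S8 at the transition state of the 3-chlorophenyl member, 2.43 Å, is longer than C2-S8, 2.19 Å. For the 2-pyridyl member, C2-S8 at the transition state of the 2-pyridyl member, 2.17 Å, is shorter than C5-S8, 2.44 Å. Set side by side, the two members are about the same in the C2-S8 distance, the C5-S8 distance, the charge on C2, the charge on C5 and the charge on S8, all at the transition state. As for the position of the saddle point along the path, the transition state is central in both members.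

The step ends with sulfur dioxide and the diene apart, and for these end points the reaction energy in electronic energy between the separate, relaxed molecules of the two sides at ωB97M-V/def2-TZVP//B3LYP-D3(BJ)/def2-SVP in the gas phase for the 3-chlorophenyl member, 16.2 kcal/mol, is lower than that for the 2-pyridyl member, 17.8 kcal/mol. A second look at the pair of barriers comes from the method that supplied the geometries, where the barrier in electronic energy above the reactant at its lowest located minimum at B3LYP-D3(BJ)/def2-SVP in the gas phase for the 2-pyridyl member, 22.5 kcal/mol, is higher than that for the 3-chlorophenyl member, 20.0 kcal/mol.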